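Bonds to track, as drawn in `CCO[C:1]1=[CH:4][C:6](=O)[C@H:8]1C#N>>CCO/[C:1]([CH:4]=[C:6]=O)=[CH:8]\C#N`: C6-C8, C6-C4, C1-C8 and C4-C1. C6-C8 breaks. C6-C4 rises to a double bond, C1-C8 rises to a double bond, and C4-C1 drops to a single bond. C1 carries the ethoxy group, C8 the cyano group, and C6 the carbonyl oxygen. The four-membered ring is gone in the product.

The step drawn here, read from left to right, is an electrocyclic ring opening of a cyclobutenone to a vinylketene.

Two things to pin down for myself. How high is the barrier of this one saddle point? And how far does that number move when I change the kind of energy, the level or the medium?

What follows is electronic energy at ωB97M-V/def2-TZVP on geometries from B3LYP-D3(BJ)/def2-SVP in the gas phase wherever nothing else is named, with each barrier counted from the minimum at the reactant end of the path. Reference number first: the calculation finds a barrier of 17.8 kcal/mol in electronic energy above the minimum at the reactant end of the path at ωB97M-V/def2-TZVP//B3LYP-D3(BJ)/def2-SVP in the gas phase.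

Now the ladder of energy kinds, one rung at a time. Zero-point energy is the vibrational energy a molecule keeps even at absolute zero. Including it, the step has a barrier of 16.5 kcal/mol in electronic energy with zero-point energy above the minimum at the reactant end of the path at ωB97M-V/def2-TZVP//B3LYP-D3(BJ)/def2-SVP in the gas phase. The next rung is enthalpy, with a barrier of 16.4 kcal/mol in enthalpy above the minimum at the reactant end of the path at ωB97M-V/def2-TZVP//B3LYP-D3(BJ)/def2-SVP in the gas phase. Free energy comes next, where the step shows a barrier of 16.7 kcal/mol in free energy (harmonic, 1 atm) above the minimum at the reactant end of the path at ωB97M-V/def2-TZVP//B3LYP-D3(BJ)/def2-SVP in the gas phase. Treating the low modes differently gives a barrier of 16.6 kcal/mol in free energy (low modes after Grimme, 1 atm) above the minimum at the reactant end of the path at ωB97M-V/def2-TZVP//B3LYP-D3(BJ)/def2-SVP in the gas phase. Then the standard state: the harmonic treatment has a barrier of 16.7 kcal/mol in free energy (harmonic, 1 M) above the minimum at the reactant end of the path at ωB97M-V/def2-TZVP//B3LYP-D3(BJ)/def2-SVP in the gas phase.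

Next question: what do other levels give on the same structures? On the geometries optimised at B3LYP-D3(BJ)/def2-SVP, the saddle point's and those of the minima on both sides, the barrier in electronic energy above the minimum at the reactant end of the path in the gas phase comes to 14.1 kcal/mol at B3LYP-D3(BJ)/def2-SVP, 18.2 kcal/mol at M06-2X/6-31G(d), 17.2 kcal/mol at M06-2X/def2-TZVP, 17.1 kcal/mol at PBE0-D3(BJ)/def2-SVP and 17.8 kcal/mol at ωB97M-V/def2-TZVP. Taken against the geometry's own level, in electronic energy in the gas phase, the change from B3LYP-D3(BJ)/def2-SVP to M06-2X/def2-TZVP//B3LYP-D3(BJ)/def2-SVP raises the barrier, counted from the minimum at the reactant end of the path, by 3.1 kcal/mol.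

Solvent goes last in these notes. Acetonitrile first: going from the gas phase to a conductor-like polarizable continuum model of acetonitrile at B3LYP-D3(BJ)/def2-SVP, in electronic energy, raises the barrier, counted from the minimum at the reactant end of the path, by 1.7 kcal/mol. Toluene next: going from the gas phase to a conductor-like polarizable continuum model of toluene at B3LYP-D3(BJ)/def2-SVP, in electronic energy, moves the barrier, counted from the minimum at the reactant end of the path, by 1.0 kcal/mol, which counts as about the same.

Where does the step lead? The step has a reaction energy in electronic energy between the minima at the two ends of the path at B3LYP-D3(BJ)/def2-SVP in the gas phase that comes to -3.3 kcal/mol. It also has a reaction energy in electronic energy between the minima at the two ends of the path at ωB97M-V/def2-TZVP//B3LYP-D3(BJ)/def2-SVP in the gas phase that comes to -0.8 kcal/mol.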